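Student: How high is the barrier when this ring nitrogen attacks chloromethane, and how close did a forecast from the bare structures come?

Tutor: Begin with what the forecaster had in front of it. It saw the drawn structures, the two bonds that change and the medium. It saw no energy and no distance from the calculation. The reaction as drawn is `c1c(CSC2=NC[N:7](Cc3cc(c(OC)cc3)OC)CN2)ccc(c1)Cl.[CH3:5][Cl:1]>>COc1ccc(C[N@+:7]2([CH3:5])CN=C(SCc3ccc(Cl)cc3)NC2)cc1OC.[Cl-:1]`.

Now read those structures slowly. The substrate is built on a six-membered ring of three nitrogens and three carbons. N7 is one of those nitrogens, and it has three carbon neighbours: two in the ring and one benzylic carbon outside it. The chloromethane offers C5, bonded to three hydrogens and to Cl1. The N7-C5 bond forms and the C5-Cl1 bond breaks. In the products N7 carries a positive charge, and Cl1 stands alone as chloride.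

The change drawn is a halide displacement at carbon by a tertiary amine.

From there the forecaster started on the energy. It reasoned that making separate charges from two neutral partners should cost a lot. The forecaster thought that a trialkyl-type nitrogen should be a good nucleophile. It also argued that the large substrate should help carry the growing charge. The forecaster reasoned that the further nitrogens on the two ring methylene groups would weaken N7 as a donor. The forecaster judged that these opposing points should be weighed into one figure for the barrier. For the geometry, the forecaster expected C5-Cl1 to be stretched past its normal length. It also expected N7-C5 to be longer than its final length.

Take the height of the barrier. The zero is the complex of both partners, in gas-phase electronic energy, save where noted. A neural network potential named OrbMol v2 provided both energies and geometries. The computation finds a 31.7 kcal/mol barrier. The blind forecast of 26.0 kcal/mol for the barrier lies 5.7 kcal/mol under the calculated value. One starting conformer underlies the barrier.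

Now turn to the transition state itself. GFN2-xTB gave both the charges and the Wiberg bond orders. The two changing bonds show an N7-C5 bond order of 0.40 at the saddle and a C5-Cl1 bond order of 0.51. The substrate has given up charge at the transition state, and the chloromethane has taken up charge at the saddle point.

Look next at C5-Cl1, the bond that breaks. The reactant has a C5-Cl1 length of 1.79 Å at the path's reactant end. The optimised saddle point shows C5-Cl1 measuring 2.33 Å at the transition state. The forecast of 2.40 Å for C5-Cl1 is 0.07 Å longer than the calculated value.

That leaves N7-C5, the new bond. The product has N7-C5 of length 1.50 Å at the path's end, and the saddle point has an N7-C5 length of 1.96 Å in the transition state. The forecast of 1.98 Å for N7-C5 is 0.02 Å longer than the calculated value. The potential aims to copy ωB97M-V with def2-TZVPD.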